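Start with the groups around the reacting atoms in `O=C(O)/C=C/[C@]12C=C(O)C(=O)C=C1C(=O)C1=Cc3c(cc(O)c(OC[CH:8]=[CH2:6])[c:2]3)O[C@@H](c3ccc(O)c(O)c3)[C@@H]12>>O=C(O)/C=C/[C@]12C=C(O)C(=O)C=C1C(=O)C1=Cc3c(cc(O)c4[c:2]3[CH2:6][CH:8]CO4)O[C@@H](c3ccc(O)c(O)c3)[C@@H]12`. C2 is a ring carbon that carries the unpaired electron and no hydrogen. The ring carbon next to C2 bears the ether oxygen of an allyl group, whose chain runs through a methylene to C8 and on to the terminal methylene C6. A hydroxyl group sits on the ring carbon at the far side of the ether carbon.

This is a six-membered ring closure by an aryl radical onto an allyl group.

Which bonds change? One bond forms, C6-C2. C6-C8 becomes single, and C8 carries the unpaired electron in the product.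

What should the barrier and the forming bond look like? The forecaster reasoned that aryl sigma radicals were very reactive. It reasoned that the unpaired electron was not delocalized into the ring, and that such additions were strongly exothermic. The forecaster expected the tether to raise the barrier somewhat. It thought the three-atom link had to bend for the far end of the double bond to reach the radical orbital. The ring constraint should make the forming bond slightly shorter at the saddle point than in an intermolecular case.

What do the geometries show? The alkene of the allyl group has C6-C8 of length 1.32 Å at the path's reactant end. The saddle point has C6-C2 at 2.34 Å in the transition structure and C6-C8 at 1.34 Å in the transition structure. The guess of 2.30 Å for C6-C2 turned out 0.04 Å too short. The new ring shows C6-C2 of length 1.51 Å at the product end and C6-C8 at 1.48 Å at the product end.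

Now the energies. The neural network potential OrbMol v2 produced the energies and geometries. The zero is the minimum on the reactant side, in gas-phase electronic energy.

How high is the barrier? The step has to clear a 5.7 kcal/mol barrier. The blind guess of 7.5 kcal/mol for the barrier was 1.8 kcal/mol too high. The path was traced from a single initial conformer.

Where does the step finish? The two sides differ by a -38.3 kcal/mol reaction energy from the first minimum to the last. The potential was fitted to ωB97M-V with def2-TZVPD.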